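Nothing here is taken on trust, so begin at the reactant end of the path, with what the drawing itself shows: `C=C[O-:3].O=[C:7](OCc1ccccc1)[CH:4]=[CH2:9]>>C=C[O:3][CH2:9]/[CH:4]=[C:7](\[O-])OCc1ccccc1`. The step drawn here, read from left to right, is a conjugate addition to an unsaturated carbonyl compound.

Now check the left side atom by atom. In `C=C[O-:3]` the formal negative charge sits on O3, and O3 is bonded to a carbon of a vinyl group. In `O=[C:7](OCc1ccccc1)[CH:4]=[CH2:9]` the terminal methylene carbon C9 is double-bonded to C4, and C4 is bonded to C7, the carbon of the benzyl ester group. C7 carries a carbonyl oxygen and the ester oxygen, and the benzyl group with its six-membered ring stands on that ester oxygen.

Then check the right side. In `C=C[O:3][CH2:9]/[CH:4]=[C:7](\[O-])OCc1ccccc1` O3 is bonded to C9, and the formal negative charge sits on the former carbonyl oxygen of C7. The count of charges is the same on both sides: one negative charge on the left, one on the right. The vinyl group of the anion and the benzyl group are drawn alike on both sides.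

The drawing marks one new bond: O3-C9 forms. C9-C4 drops to a single bond, C4-C7 rises to a double bond, and the bond from C7 to its carbonyl oxygen drops to a single bond. Those are the atoms to watch, with C9 as the atom that receives O3.

Now the calculation comes in: what follows is electronic energy at B3LYP-D3(BJ)/ma-def2-SVP (with p functions on hydrogen) in a conductor-like polarizable continuum model of dimethyl sulfoxide wherever nothing else is named, with each barrier counted from the complex of the two partners; the geometries were optimised in that medium too. By bond order is meant the Wiberg bond order in the IAO basis.

Start with O3 and C9: what is the distance between them, and where does the energy stand? 2% into the stretch of the path in which the bonds change, the electronic energy at B3LYP-D3(BJ)/ma-def2-SVP (with p functions on hydrogen) in a conductor-like polarizable continuum model of dimethyl sulfoxide stands at 1.2 kcal/mol above the complex of the two partners; O3-C9 is 2.85 Å long (bond order 0.05).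

Stay with that same bond. At which place on the stretch has O3-C9 reached its midpoint? O3-C9 is half changed at 72% of the stretch of the path in which the bonds change.

Where does the transition state lie? The transition state lies at 79% of that stretch.

How high is that point? The calculation finds a barrier in electronic energy above the complex of the two partners at B3LYP-D3(BJ)/ma-def2-SVP (with p functions on hydrogen) in a conductor-like polarizable continuum model of dimethyl sulfoxide that comes to 6.6 kcal/mol. The check at a second level returns a barrier in electronic energy above the complex of the two partners at ωB97M-V/def2-TZVP//B3LYP-D3(BJ)/ma-def2-SVP (with p functions on hydrogen) in a conductor-like polarizable continuum model of dimethyl sulfoxide that comes to 6.5 kcal/mol.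

How much of the bond change has happened at the transition state? Judged by how far the bond change has come at the transition state, 62% (under 40% early, over 60% late), the transition state is late; the per cent of the stretch says where it lies on the way, which is another measure.

The path has a single stage.

Back to O3 and C9 for a final test: what distance and what bond order stand at the far end of the stretch, and what energy? 99% into the stretch of the path in which the bonds change, the electronic energy at B3LYP-D3(BJ)/ma-def2-SVP (with p functions on hydrogen) in a conductor-like polarizable continuum model of dimethyl sulfoxide stands at 4.8 kcal/mol above the complex of the two partners; O3-C9 is 1.54 Å long (bond order 0.77). The step as drawn carries a reaction energy in electronic energy between the minima at the two ends of the path at B3LYP-D3(BJ)/ma-def2-SVP (with p functions on hydrogen) in a conductor-like polarizable continuum model of dimethyl sulfoxide that comes to 3.9 kcal/mol.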